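Bonds to make and break in `[H]/N=C(C)/[C:5](C)=[N:4]/[H].[NH2:9][CH:1]=[CH2:6]>>[H]/N=C(\C)[C:5](C)([NH2:4])[CH2:6]/[CH:1]=[N:9]/[H]`: C5-C6 and N4-H9 form, N9-H9 breaks. A class here gathers steps in which the same bonds change; in this step a carbon-carbon bond forms, a hydrogen-nitrogen bond forms, a hydrogen-nitrogen bond breaks, a carbon-nitrogen single bond becomes a double bond, a carbon-carbon double bond becomes a single bond and a carbon-nitrogen double bond becomes a single bond; its fellow members are steps that start from two molecules, from a public data set, recomputed here. In the steps of one class the same bonds change and the same ones share an atom; the members have at most 10 non-hydrogen atoms.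

The left-hand molecule is a diimine: two adjacent carbons, each bearing a methyl group and each double-bonded to a nitrogen that carries one hydrogen. C5 is one of those carbons and N4 is its nitrogen. The other molecule is vinylamine: C6 is the methylene end of the alkene, C1 bears one hydrogen and the amino nitrogen N9, and N9 carries two hydrogens, one of them H9. C1-C6 drops to a single bond, N9-C1 rises to a double bond and C5-N4 drops to a single bond. At the saddle point C5, C6, C1, N9, H9 and N4 form a ring of six atoms. The product is one open chain. C5 now bears its methyl group, N4 as an amino group holding the former H9, C6 as a methylene link to C1, and the other imine carbon. C1 is now an imine carbon with one hydrogen, and N9 bears one hydrogen.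

Electronic energies in the gas phase, barriers from the separated molecules; both levels on geometries from B3LYP-D3(BJ)/def2-SVP. The barrier of this step: 22.2 kcal/mol at B3LYP-D3(BJ)/def2-SVP; 30.0 kcal/mol at ωB97M-V/def2-TZVP; the move, +7.8 kcal/mol. Of its class 34 steps are computed alike: for them that move has a median of +8.2 kcal/mol, and eight of ten lie between +6.6 kcal/mol and +9.2 kcal/mol: this step lies inside that span. Add the class's median to a barrier at B3LYP-D3(BJ)/def2-SVP: in eight of ten or more of these steps the sum lay within 1.6 kcal/mol of the barrier at ωB97M-V/def2-TZVP; on a next step of the class allow for as much. With nothing added this step's barriers at B3LYP-D3(BJ)/def2-SVP and at ωB97M-V/def2-TZVP lie 7.8 kcal/mol apart; with the median added the sum reads 30.4 kcal/mol and misses by 0.4 kcal/mol: within the allowance. This step is itself among the 34 steps counted.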